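How high is the barrier for carrying the dimethoxyphenyl ring past the triazole in this molecule? Here is the drawing.

`COc1cc[c:9]([O:3]C)[c:2](-[n:1]2[n:5]nc(C(=O)Nc3cc(Oc4cccc5c4C(=O)N([C@H]4CCC(=O)NC4=O)C5=O)cc(C(C)(C)C)c3)[c:6]2[CH3:7])[cH:8]1`

The moving part is N1-C2, from a triazole nitrogen to the ipso carbon of the benzene ring, and another methoxy group sits on the ring carbon bonded to C8. At the far end, the triazole carbon bonded to C6 carries an amide, which leads to a benzene ring with a tert-butyl group and an ether oxygen, and that ether runs on to a phthalimide with a glutarimide on its nitrogen. No bond forms or breaks: this is the passage of two joined aromatic rings through a common plane. Around N1-C2, C6 bears a methyl group, N5 is bare, C9 bears a methoxy group and C8 bears a hydrogen. Behind both geometries and energies stands OrbMol v2, a neural network potential. Going through the plane brings C6 past C8 and N5 past C9. Only this passage was computed, not the one that brings C6 past C9.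

The forecaster took this passage as the kinder of the two routes, as it kept the methyl away from the methoxy group. That form still carried a pair of penalties: the methyl on C6 pressed against H8, though the wide exterior angles of the triazole softened the contact and the bonds could splay outward, and the lone pair on N5 faced the lone pairs on O3 with no hydrogen to relieve the repulsion. The methoxy methyl was taken to stay in the ring plane, pointing away from the triazole, and to add little strain. Conjugation between the rings won back a little energy in the flat form, though not enough to offset those penalties, and the forecaster summed the methyl contact and the lone-pair repulsion, less that gain, into a moderate barrier. For the start, the forecaster reasoned that the methyl and the methoxy oxygen pushed the rings strongly out of plane, while weak conjugation and the small flank at N5 stopped them short of perpendicular.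

Here is what the calculation found once the ring was driven through. The measure is gas-phase electronic energy, from the starting form, if nothing else is said. The passage costs a barrier of 13.0 kcal/mol in electronic energy, and a barrier of 14.6 kcal/mol in free energy at 298 K, low modes after Grimme stands beside it. The path was followed from one initial conformer. The guess of 6.0 kcal/mol for the barrier in electronic energy was 7.0 kcal/mol too low. The end lies at 0.5 kcal/mol in electronic energy against the start, which counts as level. In free energy at 298 K the end lies at 0.5 kcal/mol against the start.

Now for the geometry along the path. The twist of one ring against the other goes from about 60° at the outset to 0° at the top and to about 65° at the finish. On the twist at the start the forecaster gave 70°, which is about 10° too wide. The torsion angle C6-N1-C2-C9 is -179° at the top. Where C6 passes C8, H7···H8 closes to 2.00 Å at the top. On the edge where N5 faces C9, the closest contact at the top is N5···O3 at 2.55 Å. N1-C2 passes from 1.42 Å through 1.44 Å at the top to 1.42 Å. At the top the angle C6-N1-C2 comes to 131°; it is 129° at the outset and 129° at the finish. The potential mimics ωB97M-V with def2-TZVPD.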